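The bond to be made in `C[SiH:3](C)[CH2:4][C:1](C1CCCC1)=[O:6]>>C[SiH:3](C)[O:6][C:1](C1CCCC1)=[CH2:4]` is Si3-O6, and the bond to be broken is Si3-C4. The step drawn here, read from left to right, is a 1,3-shift of a silyl group from carbon to oxygen.

The reactant, `C[SiH:3](C)[CH2:4][C:1](=[O:6])C1CCCC1`, is a ketone. C1 is its carbonyl carbon, doubly bonded to O6, with C4 on one side and a cyclopentyl group on the other. C4 is a methylene carbon that links C1 to Si3. Besides C4, Si3 carries two methyl groups and one hydrogen. The product, `[CH2:4]=[C:1]([O:6][SiH:3](C)C)C1CCCC1`, is a silyl enol ether. There O6 links C1 to Si3, and C4 is a methylene end, doubly bonded to C1. The two structures are isomers, and neither carries a formal charge.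

Read along the reacting atoms, the reactant is a chain that runs from Si3 to C4, on to C1, and on to O6. The same four atoms take part on both sides of the arrow, and the change lies in which of them are joined and by what kind of bond. Si3-O6 forms, a new bond between the two ends of that chain. Si3-C4 breaks. C4-C1 rises to a double bond, and C1-O6 drops to a single bond, so the double bond at C1 changes partner from O6 to C4. One bond forms and one breaks; the other two bonds named here stay in place and change in order.

The groups at these atoms can be read off as drawn. The two methyl groups and the hydrogen stay on Si3 and pass with it from C4 to O6. The cyclopentyl group stays on C1 throughout, and C1 has three neighbours on each side of the arrow. C4 keeps its two hydrogens and goes from four neighbours to three. O6 bears no group of its own in the reactant, where C1 is its one neighbour, and it has two neighbours in the product. The two drawn structures fix the end points of the step, and the course between them is a matter for the calculation.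

How far a bond has come means the share that it has made of its change in Wiberg bond order between the path's two ends; energies are electronic, at B3LYP-D3(BJ)/def2-SVP, in the gas phase, counted from the minimum at the reactant end of the path. The step has a barrier of 32.7 kcal/mol and a reaction energy of -7.4 kcal/mol. The saddle point has Si3-O6 at 1.96 Å (bond order 0.43) and Si3-C4 at 2.27 Å (bond order 0.39). At the saddle point the two forming and breaking bonds have come 55% of their way on the mean; its class, 56 steps computed alike, has a median of 54%, with eight of ten from 52% to 55%: this step lies at the upper edge of that span, within a point of its end. Cut in two at their median reaction energy, -7.7 kcal/mol, these steps stand so: the more downhill half has its saddle points at a median of 54%, the other half at 54%: within a point of each other: in this class the two halves do not part; this step is of the less downhill half. Three classes computed alike, in the order of their median reaction energies, each with that median and with the median of how far the bonds have come at its saddle points: a Curtius rearrangement, 205 steps: -47.6 kcal/mol, 34%; this step's class, 56 steps: -7.7 kcal/mol, 54%; an uncatalysed transfer of two hydrogens from an alcohol to a carbonyl group, 40 steps: +5.8 kcal/mol, 51%. Within 2 points of the median of this step's class: there lie eight of ten or more of its steps, and so much a next step of the class has to allow for. At the more reliable ωB97M-V/def2-TZVP the median reaction energy for the Curtius rearrangement would be about -56 kcal/mol in place of -47.6 kcal/mol.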